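`O=Cc1cc[c:2](-[c:9]2[n:7][o:1][c:6](=O)[o:4]2)cn1`

Start with what is drawn. A pyridine ring carries a formyl group on a carbon next to its nitrogen, and its carbon C2 is bonded to C9 of a five-membered ring. That ring runs C9, N7, O1, C6, O4 and back to C9, and C6 also bears a carbonyl oxygen. The reaction as drawn is `O=Cc1cc[c:2](-[c:9]2[n:7][o:1][c:6](=O)[o:4]2)cn1>>O=Cc1cc[c:2]([N:7]=[C:9]=[O:4])cn1.O=[C:6]=[O:1]`. C2-N7 forms, and C2-C9, N7-O1 and C6-O4 break. C9-O4 rises to a double bond, and so does O1-C6. N7 ends up on the pyridine ring, still joined to C9, and O1 and C6 leave as carbon dioxide.

The step drawn here, read from left to right, is a loss of carbon dioxide from a dioxazolone to an isocyanate (the Lossen type).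

When I read a barrier, I want to know what it counts. How high is this one? How far does the figure move with the kind of energy, with the method, or with a solvent? To fix the starting point: unless something else is named, an energy here is an electronic energy at ωB97M-V/def2-TZVP on geometries from B3LYP-D3(BJ)/def2-SVP in the gas phase, and a barrier is counted from the reactant at its lowest located minimum.

This step has a 44.8 kcal/mol barrier in electronic energy above the reactant at its lowest located minimum at ωB97M-V/def2-TZVP//B3LYP-D3(BJ)/def2-SVP in the gas phase. The first correction brings a 41.6 kcal/mol barrier in electronic energy with zero-point energy above the reactant at its lowest located minimum at ωB97M-V/def2-TZVP//B3LYP-D3(BJ)/def2-SVP in the gas phase.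

The enthalpy of activation is the difference in heat content between the transition state and the reactant. Here the calculation has a 42.4 kcal/mol barrier in enthalpy above the reactant at its lowest located minimum at ωB97M-V/def2-TZVP//B3LYP-D3(BJ)/def2-SVP in the gas phase.

Moving on to free energy, the step shows a 40.2 kcal/mol barrier in free energy (harmonic, 1 atm) above the reactant at its lowest located minimum at ωB97M-V/def2-TZVP//B3LYP-D3(BJ)/def2-SVP in the gas phase. A different handling of the soft vibrations gives a 40.7 kcal/mol barrier in free energy (low modes after Grimme, 1 atm) above the reactant at its lowest located minimum at ωB97M-V/def2-TZVP//B3LYP-D3(BJ)/def2-SVP in the gas phase. The other standard state brings a 40.2 kcal/mol barrier in free energy (harmonic, 1 M) above the reactant at its lowest located minimum at ωB97M-V/def2-TZVP//B3LYP-D3(BJ)/def2-SVP in the gas phase and a 40.7 kcal/mol barrier in free energy (low modes after Grimme, 1 M) above the reactant at its lowest located minimum at ωB97M-V/def2-TZVP//B3LYP-D3(BJ)/def2-SVP in the gas phase.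

What about the method, with the structures left as they are? The barrier in electronic energy above the reactant at its lowest located minimum in the gas phase, always with the saddle point and the minima on both sides as optimised at B3LYP-D3(BJ)/def2-SVP, comes to 42.5 kcal/mol at B3LYP-D3(BJ)/def2-SVP, 41.7 kcal/mol at B3LYP-D3(BJ)/6-31G(d), 49.1 kcal/mol at ωB97X-D/def2-SVP and 44.8 kcal/mol at ωB97M-V/def2-TZVP. Set against B3LYP-D3(BJ)/def2-SVP, B3LYP-D3(BJ)/6-31G(d)//B3LYP-D3(BJ)/def2-SVP moves the barrier, counted from the reactant at its lowest located minimum, by 0.8 kcal/mol, which counts as about the same, both in electronic energy in the gas phase. Set against B3LYP-D3(BJ)/def2-SVP, ωB97X-D/def2-SVP//B3LYP-D3(BJ)/def2-SVP raises the barrier, counted from the reactant at its lowest located minimum, by 6.6 kcal/mol, both in electronic energy in the gas phase.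

Now the surroundings, with two continuum treatments for each of two solvents. Going from the gas phase to a conductor-like polarizable continuum model of acetonitrile at B3LYP-D3(BJ)/def2-SVP, in electronic energy, moves the barrier, counted from the reactant at its lowest located minimum, by 0.4 kcal/mol, which counts as about the same, and going from the gas phase to the SMD (solvation model based on density) continuum model of acetonitrile at B3LYP-D3(BJ)/def2-SVP, in electronic energy, moves the barrier, counted from the reactant at its lowest located minimum, by 0.3 kcal/mol, which counts as about the same. Going from the gas phase to a conductor-like polarizable continuum model of toluene at B3LYP-D3(BJ)/def2-SVP, in electronic energy, moves the barrier, counted from the reactant at its lowest located minimum, by 0.2 kcal/mol, which counts as about the same, and going from the gas phase to the SMD (solvation model based on density) continuum model of toluene at B3LYP-D3(BJ)/def2-SVP, in electronic energy, moves the barrier, counted from the reactant at its lowest located minimum, by 0.3 kcal/mol, which counts as about the same.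

Where does the step lead? The path ends with a -46.5 kcal/mol reaction energy in electronic energy between the minima at the two ends of the path at B3LYP-D3(BJ)/def2-SVP in the gas phase. The step shows a -41.9 kcal/mol reaction energy in electronic energy between the minima at the two ends of the path at ωB97M-V/def2-TZVP//B3LYP-D3(BJ)/def2-SVP in the gas phase.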